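A: Take `C(C=C(C)C)c1c(OC)ccc([c:1]1[O-:7])C(=O)/C=C/c1ccc(cc1)OC.[CH3:4][Br:6]>>c1cc(/C=C/C(=O)c2ccc(OC)c([c:1]2[O:7][CH3:4])CC=C(C)C)ccc1OC.[Br-:6]`. The bond O7-C4 has to form and the bond C4-Br6 has to break. O7 bears the formal negative charge of the substrate, and C4 is the methyl carbon of the bromomethane, bonded to Br6.

A: The change drawn is an SN2 attack on an alkyl halide by an aryloxide.

B: Then what is open? How high is the saddle point between these two sides? Is there one answer to that, or does the answer change with the kind of energy we quote? And does it change with the place we count from?

A: Begin with the height itself: gas-phase electronic energy is meant, measured from the separate molecules, if nothing else is said. The source of energies and geometries is OrbMol v2 (a neural network potential). The step has a barrier of 4.6 kcal/mol above the separated molecules, in electronic energy. A single starting conformer stands behind the barrier.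

B: That is the bare electronic figure. What becomes of it in free energy?

A: The barrier from the separated molecules goes up by 12.8 kcal/mol as free energy (low modes after Grimme, 1 atm and 298 K) takes the place of electronic energy.

B: What does the treatment of low modes after Grimme actually do?

A: Each vibration's entropy is placed between that of a harmonic oscillator and that of a free rotor, the softer vibrations lying closer to the rotor, while zero-point energy and enthalpy stay harmonic.

B: And the figure for the step on that footing?

A: The step has a barrier of 17.4 kcal/mol above the isolated molecules, in free energy.

B: Now the other question. The substrate and the bromomethane can also lie side by side as one bound pair. Does counting from that pair alter the figure?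

A: It does: from the complex of both partners the electronic barrier is 10.7 kcal/mol higher than from the isolated molecules. The step then has a barrier of 15.3 kcal/mol above the partners' complex, in electronic energy.

B: And in free energy, from that same pair?

A: There this step has a barrier of 16.8 kcal/mol above the complex of both partners, in free energy. The potential mimics ωB97M-V/def2-TZVPD.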